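`[F:8][C:7][F:5].CC(C)(C1CC1)[C:2]#[CH:3]`

The bonds to account for are C7-C3, C7-C2 and C3-C2, in `[F:8][C:7][F:5].CC(C)(C1CC1)[C:2]#[CH:3]>>CC(C)(C1CC1)[C:2]1=[CH:3][C@@:7]1([F:8])[F:5]`. As drawn, from left to right, this step is an addition of a singlet carbene to an alkyne (a cyclopropene forms).

What is made and what is broken? Two bonds form, C7-C3 and C7-C2, and both end at the same carbon, C7. Every atom of the two reactants stands in the product, and no bond breaks as drawn. C3-C2 is the triple bond of the alkyne, and its two carbons stay bonded to each other, through a double bond.

What does the carbene bring? `[F:8][C:7][F:5]` is a single carbon, C7, with two fluorines on it, F8 and F5. C7 carries nothing else: two bonds, no hydrogen and no drawn charge. Both fluorines stay on C7 on the two sides of the arrow.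

What does the alkyne bring? `[CH:3]#[C:2]C(C)(C)C1CC1` is a terminal alkyne, with its triple bond between C2 and C3. C3 is the end of the chain and carries one hydrogen. C2 is joined to a carbon that bears no hydrogen: this branched carbon holds two methyl groups and a cyclopropyl group. All the fluorine of the reaction stands on C7, and neither alkyne carbon bears any atom other than carbon and hydrogen.

What is new in the product? `CC(C)([C:2]1=[CH:3][C:7]1([F:8])[F:5])C1CC1` holds a new three-membered ring of C2, C3 and C7, beside the cyclopropyl group on the branched carbon. In the new ring, C7 bears both fluorines, C3 its hydrogen and C2 the branched carbon.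

The geometries come from B3LYP-D3(BJ)/def2-SVP; the barriers, electronic energies in the gas phase, count from the separated molecules. This step's barrier is 10.8 kcal/mol at M06-2X/def2-TZVP and 12.8 kcal/mol at ωB97M-V/def2-TZVP: it moves by +2.0 kcal/mol. The 46 steps of its class computed alike show +1.6 kcal/mol in the median for that change, eight of ten between +1.0 kcal/mol and +1.9 kcal/mol: this step lies over the upper end of that span. The barrier at M06-2X/def2-TZVP with the class's median added came within 0.6 kcal/mol of the barrier at ωB97M-V/def2-TZVP in eight of ten or more of these steps: allow for as much on a next step of the class. This step's own sum, 12.4 kcal/mol, misses its barrier at ωB97M-V/def2-TZVP by 0.4 kcal/mol: within the allowance; the allowance is the longer of the span's two sides, so a step beyond the span's nearer end can still lie within the allowance; taken as it is, the barrier at M06-2X/def2-TZVP misses that at ωB97M-V/def2-TZVP by 2.0 kcal/mol; this step is one of the 46 steps counted.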